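`C[C@H:7]1[CH:6]=[C:4](C2OCCO2)[CH2:3][S:2]1(=O)=O>>C/[CH:7]=[CH:6]/[C:4](C1OCCO1)=[CH2:3].O=[S:2]=O`

`C[Si](C)(C)O[C:4]1=[CH:6][C@@H:7](C)[S:2](=O)(=O)[CH2:3]1>>C[Si](C)(C)O[C:4](/[CH:6]=[CH:7]/C)=[CH2:3].O=[S:2]=O`

The two reactions drawn here belong to one class: read from left to right, each is a cheletropic loss of sulfur dioxide from a 3-sulfolene to a diene.

One change separates the two structures: the group on C4. In the 1,3-dioxolan-2-yl member, C4 carries the carbon of a dioxolane ring, the one between that ring's two oxygens. In the trimethylsiloxy member, C4 carries an oxygen, and that oxygen carries a silicon with three methyls.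

The rest is shared. Each reactant is a five-membered ring of S2, C3, C4, C6 and C7, with two oxo oxygens on S2, a double bond between C6 and C4, a methyl on C7, and C3 as a methylene.

Two bonds break, C7-S2 and C3-S2, and none forms as drawn. C7-C6 rises to a double bond, C4-C3 rises to a double bond, and C6-C4 drops to a single bond.

Note to self on position: the changed group is on neither end of a breaking bond. Its atom C4 stands next to C3, which loses its bond to S2.

Each member gives sulfur dioxide and an open-chain diene, with C3 as a terminal methylene on C4, the methyl on C7, and the group on C4 intact.

One set of geometries, from B3LYP-D3(BJ)/def2-SVP, serves both levels; which barrier is the lower is said only for gaps over 1.0 kcal/mol; for either member a barrier is the height above the reactant at its lowest located minimum; all barriers here are electronic energies in the gas phase.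

For the 1,3-dioxolan-2-yl member the barrier at B3LYP/def2-SVP is 17.0 kcal/mol, for the trimethylsiloxy member it is 15.4 kcal/mol; between the two lies a gap of 1.6 kcal/mol, the trimethylsiloxy member being the lower.

At B3LYP-D3(BJ)/def2-SVP, the 1,3-dioxolan-2-yl member has a barrier of 17.0 kcal/mol and the trimethylsiloxy member one of 15.1 kcal/mol: the two lie 1.9 kcal/mol apart, and the trimethylsiloxy member has the lower barrier.

With the change of level the 1,3-dioxolan-2-yl member's barrier moves by 0.0 kcal/mol and the trimethylsiloxy member's by -0.3 kcal/mol; with its sign, as the trimethylsiloxy member's barrier less the 1,3-dioxolan-2-yl member's, the gap reads -1.6 kcal/mol and then -1.9 kcal/mol: a move of 0.3 kcal/mol.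

Across 438 counted pairs of 294 reactions in this class, a single barrier moves by a median of 0.6 kcal/mol, the gap of a pair by a median of 0.5 kcal/mol, signs left aside; eight of ten gaps stay within 1.1 kcal/mol; 287 of the pairs have a gap that is called at B3LYP/def2-SVP: at B3LYP-D3(BJ)/def2-SVP the order is kept in 233 of these, turned round in none and too close to call in 54; the count takes in this pair too.

If a further pair of this class is in question, take the gap at B3LYP/def2-SVP as the estimate of the gap at B3LYP-D3(BJ)/def2-SVP, usually to within 1.1 kcal/mol; a single barrier moves further, though by less than twice as much: 0.6 kcal/mol in the median against 0.5 kcal/mol; these numbers leave aside how near either level comes to the truth.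

Worked on this pair: a move of 0.3 kcal/mol, within the allowance of 1.1 kcal/mol; the trimethylsiloxy member has the lower barrier at B3LYP/def2-SVP and at B3LYP-D3(BJ)/def2-SVP alike: the order holds.

How often such an estimate holds was counted on some computed cases of the class; for further cases it may hold less often.

The barriers are better taken from ωB97M-V/def2-TZVP, which on the same geometries gives 31.2 kcal/mol for the 1,3-dioxolan-2-yl member and 29.4 kcal/mol for the trimethylsiloxy member.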